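Bonds to make, bonds to break, all by atom label, starting from `N#CC[N:4]=[N+:2]=[N-:7].COC(=O)[CH:8]=[C:3](C)C>>COC(=O)[C@@H:8]1[N:4](CC#N)[N:2]=[N:7][C:3]1(C)C`. The step drawn here, read from left to right, is a 1,3-dipolar cycloaddition of an azide to an alkene.

Two molecules on the left. The azide `N#CC[N:4]=[N+:2]=[N-:7]` is a chain of N4, N2 and N7, with a formal plus charge on the central N2 and a formal minus charge on the terminal N7. N4 carries a methylene group, and that methylene carries the cyano group. The alkene `COC(=O)[CH:8]=[C:3](C)C` has its double bond between C8 and C3. C8 bears one hydrogen and a methyl ester group, attached through the ester carbonyl carbon; C3 bears two methyl groups.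

One molecule on the right, `COC(=O)[C@@H:8]1[N:4](CC#N)[N:2]=[N:7][C:3]1(C)C`, with no formal charges. N4-C8 is a new bond, and N7-C3 is a new bond. No connection between atoms is lost: C8-C3 drops to a single bond, and N4-N2 drops to a single bond. The ring has five atoms, running N4, N2, N7, C3, C8, and its one double bond lies between N2 and N7. N4 now has three single bonds: to N2, to C8 and to the methylene group. C8 is drawn as a stereocentre with one defined configuration.

The comparison is of electronic energies in the gas phase; only the level of the energy changes: the geometries are those of B3LYP-D3(BJ)/def2-SVP; each reaction energy is taken between the separate, relaxed molecules of the two sides. From B3LYP/def2-SVP to B3LYP-D3(BJ)/def2-SVP this step's reaction energy goes from -20.1 kcal/mol to -29.1 kcal/mol; the shift is -9.0 kcal/mol. Within the class, over 636 counted steps, the shift has a median of -7.5 kcal/mol, eight of ten from -9.2 kcal/mol to -6.0 kcal/mol; this step is among those counted and lies inside that span. Given a further step of the class, take 7.5 kcal/mol off its reaction energy at B3LYP/def2-SVP to estimate the one at B3LYP-D3(BJ)/def2-SVP; the margin is 1.7 kcal/mol, that span's farthest reach from its median; such a margin covers the move from one level to the other and says nothing of the error left at the second. This step by the rule: -20.1 kcal/mol less 7.5 kcal/mol comes to -27.6 kcal/mol; the calculation at B3LYP-D3(BJ)/def2-SVP has -29.1 kcal/mol; the difference, 1.5 kcal/mol, is inside the margin.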